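In `CO[C:5](=O)[CH-:7]S(C)(=O)=O.C=C(Cl)[CH:2]=[O:3]>>C=C(Cl)[C@H:2]([C@H:7](S(C)(=O)=O)[C:5](=O)OC)[O-:3]`, one new bond has to be made, C7-C2, and C2-O3 drops to a single bond. As drawn, the negative charge stands on C7, which carries the methylsulfonyl group and the ester carbon C5, and in the product it stands on O3. C2 and O3 make up the carbonyl group, and C2 is joined to the carbon that bears chlorine and a methylene end. The step drawn here, read from left to right, is a 1,2-addition of a nucleophile to the carbonyl group of an unsaturated carbonyl compound.

How high is the barrier of this step? One saddle point carries several correct numbers: which kind of energy stands behind each, and from which zero is it counted? Unless the sentence names something else, read every energy as electronic energy at ωB97M-V/def2-TZVP on geometries from B3LYP-D3(BJ)/ma-def2-SVP (with p functions on hydrogen) in a conductor-like polarizable continuum model of dimethyl sulfoxide and every barrier as measured from the separated molecules; the geometries were optimised in that medium too.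

The bare electronic energy comes first, and the calculation gives the step a barrier that comes to 4.1 kcal/mol above the separated molecules, in electronic energy at ωB97M-V/def2-TZVP//B3LYP-D3(BJ)/ma-def2-SVP (with p functions on hydrogen) in a conductor-like polarizable continuum model of dimethyl sulfoxide. The same saddle point stays in view through every change of kind; only the quantity read from it differs. With zero-point energy included, the step shows a barrier that comes to 5.4 kcal/mol above the separated molecules, in electronic energy with zero-point energy at ωB97M-V/def2-TZVP//B3LYP-D3(BJ)/ma-def2-SVP (with p functions on hydrogen) in a conductor-like polarizable continuum model of dimethyl sulfoxide. In enthalpy the saddle point stands at a barrier that comes to 5.0 kcal/mol above the separated molecules, in enthalpy at ωB97M-V/def2-TZVP//B3LYP-D3(BJ)/ma-def2-SVP (with p functions on hydrogen) in a conductor-like polarizable continuum model of dimethyl sulfoxide. Free energy in its harmonic form gives a barrier that comes to 18.4 kcal/mol above the separated molecules, in free energy (harmonic, 1 atm) at ωB97M-V/def2-TZVP//B3LYP-D3(BJ)/ma-def2-SVP (with p functions on hydrogen) in a conductor-like polarizable continuum model of dimethyl sulfoxide. The treatment of low modes after Grimme gives each vibration an entropy between that of a harmonic oscillator and that of a free rotor, closer to the rotor the softer the vibration, while zero-point energy and enthalpy stay harmonic. Treated in this manner, the step has a barrier that comes to 19.3 kcal/mol above the separated molecules, in free energy (low modes after Grimme, 1 atm) at ωB97M-V/def2-TZVP//B3LYP-D3(BJ)/ma-def2-SVP (with p functions on hydrogen) in a conductor-like polarizable continuum model of dimethyl sulfoxide. The standard state is the remaining setting. In the harmonic treatment the other standard state gives a barrier that comes to 16.5 kcal/mol above the separated molecules, in free energy (harmonic, 1 M) at ωB97M-V/def2-TZVP//B3LYP-D3(BJ)/ma-def2-SVP (with p functions on hydrogen) in a conductor-like polarizable continuum model of dimethyl sulfoxide. With the low modes after Grimme, that standard state gives a barrier that comes to 17.4 kcal/mol above the separated molecules, in free energy (low modes after Grimme, 1 M) at ωB97M-V/def2-TZVP//B3LYP-D3(BJ)/ma-def2-SVP (with p functions on hydrogen) in a conductor-like polarizable continuum model of dimethyl sulfoxide.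

From where is the barrier counted? The partners also form a complex, and the zero can stand there in place of the separated molecules. How far apart do the two zeros lie? Counted from the complex of the two partners the barrier in electronic energy at B3LYP-D3(BJ)/ma-def2-SVP (with p functions on hydrogen) in a conductor-like polarizable continuum model of dimethyl sulfoxide is 2.0 kcal/mol higher than counted from the separated molecules. Keep basis-set superposition in mind: with a double-zeta basis, partners that sit close use each other's basis functions, so the complex and the saddle point both come out a few kcal/mol too low relative to the separated molecules. The complex is a starting point of its own. Counted from it, the step has a barrier that comes to 3.7 kcal/mol above the complex of the two partners, in electronic energy at ωB97M-V/def2-TZVP//B3LYP-D3(BJ)/ma-def2-SVP (with p functions on hydrogen) in a conductor-like polarizable continuum model of dimethyl sulfoxide. In harmonic free energy the same count gives a barrier that comes to 6.2 kcal/mol above the complex of the two partners, in free energy (harmonic, 1 atm) at ωB97M-V/def2-TZVP//B3LYP-D3(BJ)/ma-def2-SVP (with p functions on hydrogen) in a conductor-like polarizable continuum model of dimethyl sulfoxide. With the low modes after Grimme it gives a barrier that comes to 5.4 kcal/mol above the complex of the two partners, in free energy (low modes after Grimme, 1 atm) at ωB97M-V/def2-TZVP//B3LYP-D3(BJ)/ma-def2-SVP (with p functions on hydrogen) in a conductor-like polarizable continuum model of dimethyl sulfoxide.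

Where does the step lead? The path has a reaction energy that comes to -3.3 kcal/mol between the minima at the two ends of the path, in electronic energy at B3LYP-D3(BJ)/ma-def2-SVP (with p functions on hydrogen) in a conductor-like polarizable continuum model of dimethyl sulfoxide. The step has a reaction energy that comes to -5.2 kcal/mol between the minima at the two ends of the path, in electronic energy at ωB97M-V/def2-TZVP//B3LYP-D3(BJ)/ma-def2-SVP (with p functions on hydrogen) in a conductor-like polarizable continuum model of dimethyl sulfoxide.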